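The forecaster could see the structures, the bonds that change, the level and the medium. It could see no number from the calculation: no energy, no length, no bond order. Let us put on the board just what it had: `Clc1ccc([C:7]2=[CH:1][C@@H:5]([B:4]3OCCO3)[CH:6]=[CH:3]2)cc1>>Clc1ccc([C:7]2=[CH:3][C@H:6]([B:4]3OCCO3)[CH:5]=[CH:1]2)cc1`.

As drawn, from left to right, this step is a [1,5]-sigmatropic shift of a boryl group around a cyclopentadiene ring.

The two sides of this step are mirror images of one molecule, which a drawing without stereo marks does not show: the step is degenerate.

We read the labels together. The carbocycle has five members. C5 is its one saturated carbon, with C1 and C6 as neighbours. C5 holds B4, and the two oxygens on boron belong to a second ring. On the left the double bonds are C7-C1 and C6-C3, and the chloroaryl group stands on C7. On the right B4 stands on C6, and the double bonds are C5-C1 and C3-C7. So B4-C6 forms and B4-C5 breaks. C5-C1 rises to a double bond, and C3-C7 rises to a double bond. C6-C3 drops to a single bond, and C7-C1 drops to a single bond.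

What did the forecaster make of this? The forecaster pictured boron as the key actor. The forecaster reasoned that the empty p orbital of boron could reach C5 and C6 at once in a bridged transition state. It argued that boron would need no full set of electrons for the move, and that the barrier should lie below that of the analogous hydrogen shift. The forecaster thought that the two oxygens would donate into boron and blunt its acidity, and that this would stiffen the old carbon-boron bond and add to the barrier. The forecaster judged that the chloroaryl group on C7 should help the carbon framework slightly and cost little. The forecaster concluded with one figure for the barrier.

The shape of the transition state came next. The forecaster argued that reactant and product were the same compound, so the transition state should be symmetric. The forecaster expected B4-C5 and B4-C6 to have equal length, each stretched beyond a normal carbon-boron bond. The forecaster guessed one shared length for the pair and a central position for the transition state.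

Now we turn to the calculation, and geometry comes before any energy. The computed saddle point carries a single imaginary frequency of 389i cm-1.

We start with the bond that breaks. The optimised minimum has B4-C5 measuring 1.58 Å at the reactant end of the path. Along the path, that bond reaches B4-C5 measuring 1.78 Å at the transition state. The forecast of 1.85 Å for B4-C5 proved 0.07 Å too long, which counts as a hit.

We turn to the bond that forms. The saddle point has B4-C6 measuring 1.76 Å. The forecast of 1.85 Å for B4-C6 proved 0.09 Å too long, which counts as a hit. The minimum on the other side has B4-C6 measuring 1.58 Å at the product end of the path. B4-C6 at the transition state, 1.76 Å, and B4-C5, 1.78 Å, are about the same.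

How much bonding does boron keep to each carbon at the saddle point? By bond order is meant the Wiberg bond order in the IAO basis, by charge the IAO charge, at B3LYP-D3(BJ)/def2-SVP. For boron we write down a B4-C6 bond order of 0.52 at the transition state and a B4-C5 bond order of 0.50. The two ring bonds drawn double on the right carry a C5-C1 bond order of 1.31 and a C3-C7 bond order of 1.40. The two drawn double on the left carry a C6-C3 bond order of 1.30 and a C7-C1 bond order of 1.39.

Now the charges, atom by atom. For boron we note 0.50 e on B4 at the reactant end of the path and 0.50 e on B4 at the transition state. The old carbon has -0.26 e on C5 at the reactant end of the path and -0.20 e on C5 at the transition state. The new carbon has -0.13 e on C6 at the reactant end of the path and -0.20 e on C6 at the transition state.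

How far along the path does the saddle point stand? B4-C6 has made 55% of its change in bond order, and B4-C5 has made 47% of its change in bond order. The two forming and breaking bonds have made 51% of their change in bond order on average. The calculation assigns a synchronicity of 0.92 at the transition state. In the motion across the saddle point, B4-C6 makes up 48% of the stretching of the two forming and breaking bonds in the imaginary mode, and B4-C5 makes up 52% of the stretching of the two forming and breaking bonds in the imaginary mode. The blind forecast that the transition state would be central holds: the saddle point is central. Along the path the bonds change in one stage.

Now the energy. Energies are given in electronic energy at ωB97M-V/def2-TZVP//B3LYP-D3(BJ)/def2-SVP in the gas phase and a barrier is counted from the minimum at the reactant end of the path, unless something else is named. The balance of the step is a reaction energy that comes to -0.1 kcal/mol between the minima at the two ends of the path, in electronic energy at ωB97M-V/def2-TZVP//B3LYP-D3(BJ)/def2-SVP in the gas phase.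

What does a surrounding medium do to the climb? At B3LYP-D3(BJ)/def2-SVP, in electronic energy, the SMD (solvation model based on density) continuum model of toluene in place of the gas phase moves the barrier, counted from the reactant at its lowest located minimum, by 0.2 kcal/mol: the two values count as about the same. We write the second case underneath. At B3LYP-D3(BJ)/def2-SVP, in electronic energy, the SMD (solvation model based on density) continuum model of acetonitrile in place of the gas phase moves the barrier, counted from the reactant at its lowest located minimum, by 0.4 kcal/mol: the two values count as about the same.

How high is the climb itself? One set of structures, the saddle point and the minima on both sides as optimised at B3LYP-D3(BJ)/def2-SVP, gives a barrier in electronic energy above the minimum at the reactant end of the path in the gas phase of 13.4 kcal/mol at B3LYP-D3(BJ)/def2-SVP, 14.0 kcal/mol at B3LYP-D3(BJ)/6-31G(d), 11.2 kcal/mol at M06-2X/6-31G(d), 10.1 kcal/mol at PBE0-D3(BJ)/def2-SVP and 13.4 kcal/mol at ωB97M-V/def2-TZVP. The blind forecast of 20.0 kcal/mol for the barrier in electronic energy above the minimum at the reactant end of the path at ωB97M-V/def2-TZVP//B3LYP-D3(BJ)/def2-SVP in the gas phase proved 6.6 kcal/mol too high.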